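Start with what is drawn around the reacting atoms in `C[C:2]([CH3:1])=[CH:6][C-:4](C)[N+:3]#[C:8]c1cccnc1>>C[C:2](=[CH2:1])/[CH:6]=[C:4](C)\[N:3]=[CH:8]\c1cccnc1`. On the left, C2 carries two methyl groups, and one of them is C1, the carbon that holds H1. C2 is double-bonded to C6, which bears one hydrogen and is joined to C4. C4 has a methyl group of its own, the formal negative charge and a bond to N3. N3 has the formal positive charge. Its neighbour on the other side is C8, which is drawn with a triple bond to N3 and with a pyridine ring as its only other partner. So C8 has no hydrogen on the left, and on the right it has the former H1.

What must change? The H1-C1 bond breaks and the H1-C8 bond forms. Count along the chain from C1 through C2, C6, C4 and N3 to C8, and you reach six atoms. The drawing also rearranges the bonds along that chain: C1-C2 rises to a double bond, C2-C6 drops to a single bond, C6-C4 rises to a double bond, and N3-C8 drops to a double bond. C1 ends up as a methylene end, and the product carries no formal charges.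

As drawn, from left to right, this step is a [1,6] shift of hydrogen from a methyl group, cis to the dipole on the far carbon of the vinyl group, to the nitrile carbon of a C-vinyl nitrile ylide, giving a 2-azatriene.

Two questions are open now. How high is the saddle point between these two structures, and how much does that number depend on the way you compute it?

Unless something else is named, barriers are counted from the reactant at its lowest located minimum and given in electronic energy, in the gas phase, at ωB97M-V/def2-TZVP//B3LYP-D3(BJ)/def2-SVP. For this passage of H1 from C1 to C8, the computed path has a 14.5 kcal/mol barrier at ωB97M-V/def2-TZVP//B3LYP-D3(BJ)/def2-SVP in the gas phase, in electronic energy, above the reactant at its lowest located minimum.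

What happens at other levels? With the saddle point and the minima on both sides kept as optimised at B3LYP-D3(BJ)/def2-SVP, the barrier in electronic energy above the reactant at its lowest located minimum in the gas phase comes to 10.6 kcal/mol at B3LYP-D3(BJ)/def2-SVP, 8.9 kcal/mol at PBE0-D3(BJ)/def2-SVP, 10.0 kcal/mol at PBE0-D3(BJ)/def2-TZVP, 13.5 kcal/mol at ωB97X-D/6-311+G(d,p) and 14.5 kcal/mol at ωB97M-V/def2-TZVP.

Now take those values one at a time, each against the level of the geometry itself. To begin, set against B3LYP-D3(BJ)/def2-SVP, PBE0-D3(BJ)/def2-SVP//B3LYP-D3(BJ)/def2-SVP lowers the barrier, counted from the reactant at its lowest located minimum, by 1.7 kcal/mol; both barriers are in electronic energy in the gas phase. With the other basis set, set against B3LYP-D3(BJ)/def2-SVP, PBE0-D3(BJ)/def2-TZVP//B3LYP-D3(BJ)/def2-SVP moves the barrier, counted from the reactant at its lowest located minimum, by 0.6 kcal/mol: the two values count as about the same; both barriers are in electronic energy in the gas phase. Then, for the remaining comparison, set against B3LYP-D3(BJ)/def2-SVP, ωB97X-D/6-311+G(d,p)//B3LYP-D3(BJ)/def2-SVP raises the barrier, counted from the reactant at its lowest located minimum, by 2.9 kcal/mol; both barriers are in electronic energy in the gas phase.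

And the surroundings? The calculation treats them as a continuum, in four variants, and you can go through these in turn. To start, the barrier, counted from the reactant at its lowest located minimum, moves by 0.7 kcal/mol on the way from the gas phase into a conductor-like polarizable continuum model of toluene, at B3LYP-D3(BJ)/def2-SVP, in electronic energy: the two values count as about the same. With the second model of that solvent, the barrier, counted from the reactant at its lowest located minimum, rises by 1.3 kcal/mol on the way from the gas phase into the SMD (solvation model based on density) continuum model of toluene, at B3LYP-D3(BJ)/def2-SVP, in electronic energy. Change the solvent, and the barrier, counted from the reactant at its lowest located minimum, rises by 1.2 kcal/mol on the way from the gas phase into a conductor-like polarizable continuum model of acetonitrile, at B3LYP-D3(BJ)/def2-SVP, in electronic energy. The remaining variant completes the set: the barrier, counted from the reactant at its lowest located minimum, rises by 2.0 kcal/mol on the way from the gas phase into the SMD (solvation model based on density) continuum model of acetonitrile, at B3LYP-D3(BJ)/def2-SVP, in electronic energy.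

Where does the step lead? It ends at `C=C(C)/C=C(C)\N=C\c1cccnc1`. The calculation finds a -23.9 kcal/mol reaction energy at ωB97M-V/def2-TZVP//B3LYP-D3(BJ)/def2-SVP in the gas phase, in electronic energy, between the minima at the two ends of the path. It also finds a -19.0 kcal/mol reaction energy at B3LYP-D3(BJ)/def2-SVP in the gas phase, in electronic energy, between the minima at the two ends of the path.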